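As a bench chemist, I start with the two partners: `CS[c:2]1o[cH:3][cH:7][cH:4]1` and `FC(F)[CH:5]=[O:9]`. The furan ring carries a methylthio group on C2. C2 and C3 are the two ring carbons joined to the ring oxygen, and C3 bears just a hydrogen. C4 and C7 lie between them. The aldehyde carbon C5 bears a hydrogen and a difluoromethyl group, and its oxygen is O9. The product is `CS[C@@:2]12O[C@@H:3]([CH:7]=[CH:4]1)[C@H:5](C(F)F)[O:9]2`.

As drawn, from left to right, this step is a hetero-Diels-Alder reaction of a diene with a heterodienophile.

Two bonds form, C3-C5 and C2-O9. C5-O9 drops to a single bond, and C7-C4 gains double-bond character. In the product, C2 holds the sulfur, the ring oxygen, O9 and C4.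

How high is the barrier to this step, and what does the reaction energy come to? How far do those figures depend on the level chosen? The saddle point and the minima on both sides were optimised at B3LYP-D3(BJ)/def2-SVP. At the saddle point the reacting atoms form a ring of six atoms, and the shape is exo. Every other level here is a single point on those structures.

Unless something else is named, barriers are counted from the separated molecules and given in electronic energy, in the gas phase, at B3LYP-D3(BJ)/def2-SVP. The calculation gives a 10.1 kcal/mol barrier in electronic energy above the separated molecules at B3LYP-D3(BJ)/def2-SVP in the gas phase, and a reaction energy of -2.5 kcal/mol in electronic energy between the separate, relaxed molecules of the two sides at B3LYP-D3(BJ)/def2-SVP in the gas phase. Those two figures are my reference for everything that comes next.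

Swapping the basis set gives a 9.4 kcal/mol barrier in electronic energy above the separated molecules at B3LYP-D3(BJ)/6-31G(d)//B3LYP-D3(BJ)/def2-SVP in the gas phase, and a reaction energy of -4.0 kcal/mol in electronic energy between the separate, relaxed molecules of the two sides at B3LYP-D3(BJ)/6-31G(d)//B3LYP-D3(BJ)/def2-SVP in the gas phase. Set against B3LYP-D3(BJ)/def2-SVP, B3LYP-D3(BJ)/6-31G(d)//B3LYP-D3(BJ)/def2-SVP moves the barrier, counted from the separated molecules, by 0.7 kcal/mol: the two values count as about the same; both barriers are in electronic energy in the gas phase.

Now back to the basis set of the optimisation, with a different method. Here the result is a 6.6 kcal/mol barrier in electronic energy above the separated molecules at PBE0-D3(BJ)/def2-SVP//B3LYP-D3(BJ)/def2-SVP in the gas phase, along with a reaction energy of -10.4 kcal/mol in electronic energy between the separate, relaxed molecules of the two sides at PBE0-D3(BJ)/def2-SVP//B3LYP-D3(BJ)/def2-SVP in the gas phase. Set against B3LYP-D3(BJ)/def2-SVP, PBE0-D3(BJ)/def2-SVP//B3LYP-D3(BJ)/def2-SVP lowers the barrier, counted from the separated molecules, by 3.5 kcal/mol; both barriers are in electronic energy in the gas phase.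

Two basis sets come up next under one method. The first of them yields a 12.8 kcal/mol barrier in electronic energy above the separated molecules at M06-2X/6-311+G(d,p)//B3LYP-D3(BJ)/def2-SVP in the gas phase, and a reaction energy of -6.5 kcal/mol in electronic energy between the separate, relaxed molecules of the two sides at M06-2X/6-311+G(d,p)//B3LYP-D3(BJ)/def2-SVP in the gas phase. Set against B3LYP-D3(BJ)/def2-SVP, M06-2X/6-311+G(d,p)//B3LYP-D3(BJ)/def2-SVP raises the barrier, counted from the separated molecules, by 2.7 kcal/mol; both barriers are in electronic energy in the gas phase. The second yields a 14.8 kcal/mol barrier in electronic energy above the separated molecules at M06-2X/def2-TZVP//B3LYP-D3(BJ)/def2-SVP in the gas phase, and a reaction energy of -4.6 kcal/mol in electronic energy between the separate, relaxed molecules of the two sides at M06-2X/def2-TZVP//B3LYP-D3(BJ)/def2-SVP in the gas phase. Set against B3LYP-D3(BJ)/def2-SVP, M06-2X/def2-TZVP//B3LYP-D3(BJ)/def2-SVP raises the barrier, counted from the separated molecules, by 4.7 kcal/mol; both barriers are in electronic energy in the gas phase.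

One method remains, and the questions stay the same: how high, and how far from my reference? It comes out at a 14.2 kcal/mol barrier in electronic energy above the separated molecules at ωB97X-D/6-311+G(d,p)//B3LYP-D3(BJ)/def2-SVP in the gas phase, and a reaction energy of -3.3 kcal/mol in electronic energy between the separate, relaxed molecules of the two sides at ωB97X-D/6-311+G(d,p)//B3LYP-D3(BJ)/def2-SVP in the gas phase. Set against B3LYP-D3(BJ)/def2-SVP, ωB97X-D/6-311+G(d,p)//B3LYP-D3(BJ)/def2-SVP raises the barrier, counted from the separated molecules, by 4.1 kcal/mol; both barriers are in electronic energy in the gas phase.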